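`CC[C:3]#[N+:7][CH2-:4].COC(=O)O[CH:9]=[CH2:6]>>CC[C:3]1=[N:7][CH2:4][C@@H:9](OC(=O)OC)[CH2:6]1`

`CC[C:3]#[N+:7][CH2-:4].N#CC[CH:9]=[CH2:6]>>CC[C:3]1=[N:7][CH2:4][C@H:9](CC#N)[CH2:6]1`

Read from left to right, both reactions drawn here are of one class: each is a 1,3-dipolar cycloaddition of a nitrile ylide to an alkene.

The single change between the two structures is the group on C9 of the alkene: the methoxycarbonyloxy member carries a methoxycarbonyloxy group there, joined to C9 through oxygen, and the cyanomethyl member carries a cyanomethyl group, joined to C9 through its methylene carbon. The other partner is the same in both reactions: a nitrile ylide drawn with an ethyl group on C3, a triple bond from C3 to N7, a positive formal charge on N7 and a negative formal charge on the methylene carbon C4. In each alkene, C9 is the substituted end of the double bond and C6 is the unsubstituted methylene end. Two bonds form, C3-C6 and C4-C9, and C6-C9 drops to a single bond. No pair of bonded atoms comes apart. The varied group stands directly on C9, an atom that takes part in a new bond. Each product is a neutral five-membered ring made up of C3, N7, C4, C9 and C6, with a carbon-nitrogen double bond between C3 and N7. The ethyl group remains on C3, and the varied group remains on C9, which lies between the ring methylene carbons C4 and C6.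

The two barriers have the same kind of zero: the separated molecules; the kind of energy and the medium stay the same throughout: electronic energy, in the gas phase; a gap is called only where it is larger than 1.0 kcal/mol; each structure is the one optimised at B3LYP-D3(BJ)/def2-SVP, whatever the level of its energy. At M06-2X/def2-TZVP the calculation gives 5.8 kcal/mol for the methoxycarbonyloxy member and 3.5 kcal/mol for the cyanomethyl member, a gap of 2.3 kcal/mol with the cyanomethyl member as the lower. At ωB97M-V/def2-TZVP the barrier is 5.7 kcal/mol for the methoxycarbonyloxy member and 3.5 kcal/mol for the cyanomethyl member; the cyanomethyl member's is the lower by 2.2 kcal/mol. Going from M06-2X/def2-TZVP to ωB97M-V/def2-TZVP, the barrier of the methoxycarbonyloxy member moves by -0.1 kcal/mol, that of the cyanomethyl member by 0.0 kcal/mol; the gap between the two, counted as the cyanomethyl member's barrier less the methoxycarbonyloxy member's, changes from -2.3 kcal/mol to -2.2 kcal/mol, by 0.1 kcal/mol. Taking the counted pairs of the class together, 102 pairs of 130 reactions, by size, the median move is 0.3 kcal/mol for a barrier and 0.2 kcal/mol for a gap, and eight gaps of ten move by 0.4 kcal/mol or less; among the 80 pairs with a called gap at M06-2X/def2-TZVP the order is the same at ωB97M-V/def2-TZVP for 77, the other way round for none and too close to call for 3; this pair is one of those counted. Should a further pair of this class come up, carry the gap over from M06-2X/def2-TZVP to ωB97M-V/def2-TZVP unchanged and allow 0.4 kcal/mol, which covers eight cases of ten; a single barrier moves further, though by less than twice as much: 0.3 kcal/mol in the median against 0.2 kcal/mol; how true either level is lies outside these numbers. With 0.1 kcal/mol, the move of this pair's gap lies within the allowance of 0.4 kcal/mol; the order of the two holds, with the cyanomethyl member the lower at M06-2X/def2-TZVP as at ωB97M-V/def2-TZVP.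

How often such an estimate holds was counted on some computed cases of the class; for further cases it may hold less often.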